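Let me write the step down as drawn: `CCCCC[C:1](=[CH2:9])c1c(c2cc(c(cc2[nH]c1C)OC)Cl)=O.C[CH:7]C>>Cc1c(c(c2c([nH]1)cc(OC)c(c2)Cl)=O)[C:1](CCCCC)[CH2:9][CH:7](C)C`. One bond has to form: C9-C7. No drawn bond breaks. C9-C1 turns into a single bond. The change drawn is an attack of a carbon radical at the unsubstituted end of a vinyl arene.

Now the atoms around those bonds. C9 is a methylene carbon with two hydrogens. C1 carries the pentyl chain and the ring. The ring carbon on C1 stands between the carbonyl carbon and the carbon with the methyl group. That ring also holds a nitrogen bearing hydrogen, and it is fused to a benzene ring with a methoxy group and a chlorine. C7 is the radical carbon of the isopropyl radical, with two methyl groups and one hydrogen. In the product, C1 is drawn as the radical carbon, bonded to C9, the pentyl chain and the ring.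

I have four questions. How long is C9-C7 at the saddle? How far has C9-C1 stretched there? How high is the climb? Where does the step finish?

I take the geometry. The calculation returns C9-C7 of length 2.25 Å in the transition state, alongside C9-C1 measuring 1.36 Å at the saddle. I set the outer pictures beside that: C9-C1 measuring 1.33 Å at the reactant end of the path, and C9-C1 measuring 1.50 Å at the product end of the path. For the new bond, the product has a C9-C7 length of 1.55 Å at the product end of the path.

On to the energies. For these, the measure is gas-phase electronic energy, from the partners' complex. Behind geometries and energies stands OrbMol v2, which is a neural network potential. The climb comes out as a barrier of 6.8 kcal/mol. The step finishes with a reaction energy of -23.6 kcal/mol, between the two end minima. Just one starting arrangement and conformer of the partners was followed. The potential mimics ωB97M-V with def2-TZVPD.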